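Start with what sits on the reacting atoms in `CCC[C:3]#[N+:4][S-:8].COC[CH:2]=[CH2:7]>>CCC[C:3]1=[N:4][S:8][CH2:7][C@@H:2]1COC`. The step drawn here, read from left to right, is a 1,3-dipolar cycloaddition of a nitrile sulfide to an alkene. The nitrile sulfide `CCC[C:3]#[N+:4][S-:8]` carries a propyl chain on C3, and C3 is drawn with a triple bond to N4. N4 bears the positive charge, and S8, the terminal atom, bears the negative one. The alkene `COC[CH:2]=[CH2:7]` has two different ends: C7 is a methylene end with two hydrogens, while C2 holds one hydrogen and a methoxymethyl group, in which a methylene links C2 to the ether oxygen and a methyl closes the chain. The new bond C3-C2 forms between the carbon of the nitrile sulfide and the substituted alkene carbon, and the new bond S8-C7 forms at the methylene end. C2-C7 drops to a single bond. C3-N4 is drawn as a double bond in the product, and neither N4 nor S8 carries a formal charge there. The product `CCC[C:3]1=[N:4][S:8][CH2:7][C@@H:2]1COC` is a ring of five atoms, and C2 in it is a stereocentre, drawn as one configuration, bearing hydrogen, the methoxymethyl group, C3 and C7. The zero of every barrier is the separated molecules; every structure stays as optimised in the gas phase; a solvent model changes the energy alone; one level serves throughout, B3LYP-D3(BJ)/def2-SVP, and the energies are electronic. In the gas phase this step's barrier is 4.2 kcal/mol; in a conductor-like polarizable continuum model of acetonitrile it is 8.5 kcal/mol: a change of +4.3 kcal/mol. Across the 570 steps counted in this class, the median of the shifts is +2.6 kcal/mol, and +1.7 kcal/mol to +4.4 kcal/mol is the span of eight in ten; this step belongs to those counted and lies within that span. Where a further step of this class comes in, to get the barrier in the conductor-like model of acetonitrile, add 2.6 kcal/mol to the one in the gas phase, the margin being 1.8 kcal/mol, the span's greatest distance from the median; the margin speaks of the shift alone and leaves open whether the continuum model is right; the margin of this class is larger than half of its median shift (1.8 kcal/mol against 2.6 kcal/mol): in eight of ten counted steps the barrier shifts the same way, by +1.7 kcal/mol at one end and +4.4 kcal/mol at the other. With this step's own numbers the rule reads 4.2 kcal/mol plus 2.6 kcal/mol, or 6.8 kcal/mol, while the conductor-like model of acetonitrile gives 8.5 kcal/mol, so that 1.7 kcal/mol lies between the two, inside the margin; without the 2.6 kcal/mol of the rule the gap is 4.3 kcal/mol.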